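`CCC[C:3]1=[CH:2][C:7](=[O:4])[C:9](=[O:5])[O:6]1>>CCC[C:3]([CH:2]=[C:7]=[O:4])=[O:6].[C-:9]#[O+:5]`

`FC(F)[C:3]1=[CH:2][C:7](=[O:4])[C:9](=[O:5])[O:6]1>>FC(F)[C:3]([CH:2]=[C:7]=[O:4])=[O:6].[C-:9]#[O+:5]`

The two reactions shown share their class: either one, taken from left to right as drawn, is a loss of carbon monoxide from a furan-2,3-dione to an alpha-oxoketene.

The single change between the two structures is the group on C3: a propyl group in the propyl member, a difluoromethyl group in the difluoromethyl member. The left-hand side of either reaction is one molecule, a five-membered ring of C3, C2, C7, C9 and O6. The right-hand side is two molecules: an open chain running from O6 through C3 and C2 to C7 and O4, and carbon monoxide, made up of C9 and O5. Two bonds are gone on the right-hand side, O6-C9 and C9-C7, and the ring is gone with them. The right-hand side has no bond between a pair of atoms that stand unbonded on the left-hand side. O6-C3 rises to a double bond, and so does C7-C2; C2-C3 drops to a single bond; C9-O5 rises to a triple bond. In both members the changed group stands on C3 on each side: on a ring carbon on the left-hand side, on the carbon of the O6-C3 double bond on the right-hand side. C3 is an atom whose bonds change, an end of both O6-C3 and C2-C3. The two broken bonds meet at C9, and the neighbour O6 of C3 is an end of one of them.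

The structures of reactants and products were optimised once, at B3LYP-D3(BJ)/def2-SVP, and their harmonic frequencies come from that level too; what is compared throughout is the reaction energy at B3LYP-D3(BJ)/def2-SVP in the gas phase; right-hand side less left-hand side, taken between the separate, relaxed molecules of the two sides: that is either member's reaction energy; two reaction energies within 1.0 kcal/mol of each other are too close to call; otherwise the more negative one is named as the lower; each free energy is that of ideal gases at 1 atm and 298.15 K; where one molecule becomes two, vibration is traded for the free motion of a further molecule, and the entropy so gained puts the reaction energy in free energy below the electronic one. In electronic energy the reaction energy of the propyl member is 21.3 kcal/mol and that of the difluoromethyl member 16.5 kcal/mol; the two differ by 4.8 kcal/mol, with the difluoromethyl member the lower. For the reaction energy in free energy the calculation returns 4.8 kcal/mol for the propyl member and 0.8 kcal/mol for the difluoromethyl member: the difluoromethyl member is lower in reaction energy by 4.0 kcal/mol. The difluoromethyl member's reaction energy less the propyl member's equals the energy of an exchange on paper, in which the difluoromethyl member's reaction runs forwards and the propyl member's backwards. Between electronic energy and free energy the shifts in reaction energy are -16.5 kcal/mol for the propyl member, -15.7 kcal/mol for the difluoromethyl member; the difference was -4.8 kcal/mol and becomes -4.0 kcal/mol: a change of 0.8 kcal/mol. For this class the count runs over 341 pairs, which draw on 235 reactions: a pair's difference changes by a median of 0.3 kcal/mol, against 15.7 kcal/mol for a reaction energy alone, both as sizes; in eight pairs out of ten the change is 0.6 kcal/mol or less; of 196 pairs with a lower member in electronic energy, that member is still the lower in free energy in 188, the other one in none, and the call is too close in 8; this pair was itself counted. If the pair is a new one of this class, estimate the difference in free energy by the one in electronic energy; eight times out of ten the two lie within 0.6 kcal/mol; in 188 of the 196 ranked pairs the lower member stays the same; one reaction energy alone shifts by 15.7 kcal/mol in the median, at least double the 0.3 kcal/mol of a difference; what is measured is the change of the kind of energy, not the error of the harmonic treatment. This pair's own difference changes by 0.8 kcal/mol between the two settings, outside the rule's 0.6 kcal/mol; in electronic energy as in free energy, the lower reaction energy belongs to the difluoromethyl member.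

How often such an estimate holds was counted on some computed cases of the class; for further cases it may hold less often.

The electronic reaction energies are better taken from ωB97M-V/def2-TZVP, which on the same geometries gives +14.7 kcal/mol for the propyl member and +9.9 kcal/mol for the difluoromethyl member. In free energy that makes -5.8 kcal/mol for the difluoromethyl member, which is downhill, not uphill.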